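First sight of the page: `CC1(C)C[CH2:7][C:6]1=O.C=[CH2:5]>>C=[CH:5][CH2:7]CC(C)(C)[CH:6]=O`. The forecaster thought at once of a four-center exchange. Partner A is `C=[CH2:5]`, which bears C5 and H5, and partner B is `CC1(C)C[CH2:7][C:6]1=O`, which bears C6 and C7. Partner B is a four-membered ring ketone: C6 is the carbonyl carbon, C7 is the ring methylene joined to it, and the two methyl groups sit on the other ring carbon next to C6. C7-C6 breaks and C7-C5 forms; C5-H5 breaks and C6-H5 forms. The ring opens to a chain with an aldehyde at one end. The carbonyl group stays in place from start to finish, and the double bond of the product sits on C5, an alkene carbon of partner A.

The forecaster reasoned that C6, H5, C5 and C7 would make up one cyclic array, and that the step would be orbital-forbidden. The forecaster concluded that the barrier should lie well above what the energy of reaction alone would call for. The forecaster expected the forbidden process to be synchronous, and it judged that the transition state would be central. The forecaster expected C5-H5 to be clearly stretched at the saddle point. The forecaster expected C7-C5 to be long there, a partly bonded carbon-carbon contact.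

Now the calculation, bond by bond. The breaking bond to hydrogen has a C5-H5 distance of 1.09 Å at the reactant end of the path and a C5-H5 distance of 1.24 Å at the transition state. The forecast of 1.38 Å for C5-H5 was 0.14 Å too long. The new carbon-carbon bond has a C7-C5 distance of 1.50 Å at the product end of the path and a C7-C5 distance of 2.16 Å at the transition state. The forecast of 2.15 Å for C7-C5 was 0.01 Å too short, which counts as a hit. The ring bond that breaks has a C7-C6 distance of 1.53 Å at the reactant end of the path and a C7-C6 distance of 2.19 Å at the transition state. The forming bond to hydrogen has a C6-H5 distance of 1.12 Å at the product end of the path and a C6-H5 distance of 1.39 Å at the transition state.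

Lengths are one way to read these bonds; the electrons are another. For those, bond orders are Wiberg bond orders in the IAO basis and charges are IAO charges, at B3LYP-D3(BJ)/def2-SVP. How far has each bond come at the saddle point? The bond order of C6-H5 at the transition state, 0.33, and that of C7-C5, 0.36, are about the same. The bond order of C5-H5 at the transition state, 0.54, is larger than that of C7-C6, 0.31. C7-C6 has made 68% of its change in bond order at the transition state, and C5-H5 has made 44% of its change in bond order. C6-H5 has made 37% of its change in bond order, and C7-C5 has made 35% of its change in bond order. At the transition state, C6-H5 and C7-C5 are about equally far along, and at the transition state, C7-C6 is further along than C7-C5. Along the path C7-C6 changes before C7-C5. With C7-C6 running ahead, the process is less synchronous than the forecaster expected. The four forming and breaking bonds have made 46% of their change in bond order on average at the transition state. The blind forecast that the transition state would be central holds: the transition state is central. The path has a single stage.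

Next, the charge. Between the two molecules, partner A has given up 0.04 e of charge at the transition state, and partner B has taken up 0.04 e of charge at the transition state. The alkene carbon C5 carries -0.28 e on C5 at the reactant end of the path and -0.14 e on C5 at the transition state. The carbonyl carbon C6 carries 0.39 e on C6 at the reactant end of the path and 0.33 e on C6 at the transition state. The frontier orbitals of the two molecules come into it as well, and the gap from the HOMO of partner A to the LUMO of partner B at B3LYP-D3(BJ)/def2-SVP, 6.9 eV, and the gap from the HOMO of partner B to the LUMO of partner A at B3LYP-D3(BJ)/def2-SVP, 6.7 eV, are about the same.

That leaves the energy of the step. Barriers are counted from the separated molecules; unless something else is named they are given in electronic energy, in the gas phase, at ωB97M-V/def2-TZVP//B3LYP-D3(BJ)/def2-SVP. On the cost of reshaping each molecule, the electronic distortion energy of partner A at B3LYP-D3(BJ)/def2-SVP in the gas phase, 23.0 kcal/mol, is smaller than that of partner B, 51.7 kcal/mol. The 23.0 kcal/mol of electronic energy to distort partner A, the 51.7 kcal/mol of electronic energy to distort partner B and the electronic interaction energy of 12.6 kcal/mol between them add up to the barrier of 87.3 kcal/mol in electronic energy above the separated molecules at B3LYP-D3(BJ)/def2-SVP in the gas phase. For the climb itself, the barrier in electronic energy above the separated molecules in the gas phase, always with the saddle point and the minima on both sides as optimised at B3LYP-D3(BJ)/def2-SVP, comes to 87.3 kcal/mol at B3LYP-D3(BJ)/def2-SVP, 92.6 kcal/mol at M06-2X/def2-TZVP and 94.9 kcal/mol at ωB97M-V/def2-TZVP. The blind forecast of 68.0 kcal/mol for the barrier in electronic energy above the separated molecules at ωB97M-V/def2-TZVP//B3LYP-D3(BJ)/def2-SVP in the gas phase was 26.9 kcal/mol too low.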